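Start with the furan ring of `Br[c:2]1o[cH:8][cH:3][cH:1]1`. The bromine sits on C2, directly beside the ring oxygen, and C8, on the other side of that oxygen, carries a hydrogen. C1 and C3 lie between them along the carbon edge of the ring. In `FC(F)[CH:6]=[O:5]`, the carbonyl carbon C6 bears a hydrogen and the difluoromethyl group, and O5 is its oxygen.

What do these two partners make? The step as drawn is `Br[c:2]1o[cH:8][cH:3][cH:1]1.FC(F)[CH:6]=[O:5]>>FC(F)[C@H:6]1[C@:2]2(Br)O[C@@H:8]([CH:3]=[CH:1]2)[O:5]1`. The step drawn here, read from left to right, is a hetero-Diels-Alder reaction of a diene with a heterodienophile.

Which bonds must change? Two bonds form: C2-C6 joins the bromine-bearing carbon to the carbonyl carbon, and C8-O5 joins the other ring carbon to the carbonyl oxygen. C6-O5 drops to a single bond, and so do C2-C1 and C3-C8, while C1-C3 rises to a double bond. The ring oxygen stays bonded to both C2 and C8, and the bromine stays on C2.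

Where was the saddle point located? The saddle point and the minima on both sides were optimised at B3LYP-D3(BJ)/def2-SVP. In the saddle point the reacting atoms form a ring of six atoms, and its shape is endo, with difluoromethyl as the reference group. B3LYP/6-31G(d) and M06-2X/def2-TZVP enter as single points on those geometries.

How high is this barrier, and how far does its number differ from level to level? What follows is electronic energy at B3LYP-D3(BJ)/def2-SVP in the gas phase, with each barrier counted from the separated molecules, wherever nothing else is named.

What does each change of level do? In the calculation, going from B3LYP-D3(BJ)/def2-SVP to B3LYP/6-31G(d)//B3LYP-D3(BJ)/def2-SVP, in electronic energy in the gas phase, raises the barrier, counted from the separated molecules, by 5.7 kcal/mol. For the other single-point level, going from B3LYP-D3(BJ)/def2-SVP to M06-2X/def2-TZVP//B3LYP-D3(BJ)/def2-SVP, in electronic energy in the gas phase, raises the barrier, counted from the separated molecules, by 3.0 kcal/mol.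

What are the barriers themselves? Level after level on the same structures (the saddle point and the minima on both sides, from B3LYP-D3(BJ)/def2-SVP), the barrier in electronic energy above the separated molecules in the gas phase reads 16.4 kcal/mol at B3LYP-D3(BJ)/def2-SVP, 22.1 kcal/mol at B3LYP/6-31G(d) and 19.4 kcal/mol at M06-2X/def2-TZVP.

What separates the two sides of the step? The geometry's own level assigns a -1.1 kcal/mol reaction energy in electronic energy between the separate, relaxed molecules of the two sides at B3LYP-D3(BJ)/def2-SVP in the gas phase. The next entry is a 3.6 kcal/mol reaction energy in electronic energy between the separate, relaxed molecules of the two sides at B3LYP/6-31G(d)//B3LYP-D3(BJ)/def2-SVP in the gas phase. The remaining entry is a -3.4 kcal/mol reaction energy in electronic energy between the separate, relaxed molecules of the two sides at M06-2X/def2-TZVP//B3LYP-D3(BJ)/def2-SVP in the gas phase.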